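Start with the groups around the reacting atoms in this reaction: `C1[CH:7]=[CH:9][CH:1]=[CH:8]1.CC[C:2]#[C:3]C(=O)C(F)(F)F>>CC[C:2]1=[C:3](C(=O)C(F)(F)F)[C@@H:8]2C[C@H:7]1[CH:9]=[CH:1]2`. What sits on the alkyne? C2 bears an ethyl group, and C3 bears a carbonyl group whose carbon carries a trifluoromethyl group. And the other partner, `C1[CH:7]=[CH:9][CH:1]=[CH:8]1`? It is cyclopentadiene, with the diene running C7, C9, C1, C8; its two ends, C7 and C8, each bear one hydrogen and are both bonded to the methylene carbon of the ring.

As drawn, from left to right, this step is a Diels-Alder reaction with an alkyne as the dienophile.

Turning an acyl group about its bond to the alkyne carbon can give more than one saddle point, and only one of them is given here, so its barrier is not shown to be the lowest; a check of eight reactions of amide, aldehyde, trifluoromethyl ketone and diester alkynes (b3lyp-d3bj with def2-svp, up to five starts each) found two to four, the two lowest about the same in height on six, close on two.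

Which bonds change? Two new bonds form: C7-C2 closes at one end of the diene, and C8-C3 closes at the other. Within the diene, C7-C9 drops to a single bond, C1-C8 drops to a single bond, and C9-C1 rises to a double bond. Between the alkyne carbons, C2-C3 drops to a double bond. What is new in the product, `CC[C:2]1=[C:3](C(=O)C(F)(F)F)[C@@H:8]2C[C@H:7]1[CH:9]=[CH:1]2`? It has a new ring of six carbons, C7, C2, C3, C8, C1 and C9, and the methylene carbon bridges C7 and C8 across it. And what does each reacting atom now bear? C2 holds the ethyl group and its new bond to C7, C3 holds the carbonyl group and its new bond to C8, while C7, C8, C9 and C1 each keep one hydrogen.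

Barriers from the separated molecules, in electronic energy, in the gas phase, on geometries optimised at B3LYP-D3(BJ)/def2-SVP.

From B3LYP-D3(BJ)/def2-SVP to B3LYP-D3(BJ)/def2-TZVP this step's barrier goes from 6.5 kcal/mol to 10.1 kcal/mol: by +3.6 kcal/mol.

In its class the 377 steps computed alike have a median move of +2.9 kcal/mol; eight of ten are found in the span from +2.1 kcal/mol to +4.0 kcal/mol: this step lies inside that span.

For a next step computed alike, put the B3LYP-D3(BJ)/def2-TZVP barrier at the B3LYP-D3(BJ)/def2-SVP barrier plus the class's median, allowance 1.1 kcal/mol: eight of ten or more of the steps counted came within the allowance.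

The bare distance between this step's two barriers is 3.6 kcal/mol; the class's median added gives a sum of 9.4 kcal/mol, 0.7 kcal/mol away: within the allowance.

This step belongs to the 377 steps counted.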